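The bonds that have to be made and broken can be named from the atom labels of the reaction as drawn: `O=[N+]([O-])c1cccc(-[c:4]2[o:2][c:7](=O)[s:1][n:8]2)c1>>O=[C:7]=[O:2].O=[N+]([O-])c1cccc([C:4]#[N+:8][S-:1])c1`. The step drawn here, read from left to right, is a loss of carbon dioxide from a 1,3,4-oxathiazol-2-one to a nitrile sulfide. Two bonds break, C4-O2 and S1-C7, and both lie in the same ring. The left side is one molecule: a five-membered ring of two carbons, one oxygen, one sulfur and one nitrogen, joined by a single bond to a benzene ring that carries a nitro group meta to that link. The right side is two molecules, carbon dioxide and the nitrile sulfide. No pair of atoms that is unbonded on the left is bonded on the right. Breaking C4-O2 and S1-C7 cuts the ring in two places and divides its atoms into one fragment of C7 and O2 and another of C4, N8 and S1. On the left, C7 also carries an exocyclic carbonyl oxygen, and this atom becomes the other oxygen of the carbon dioxide. On the right, C7-O2 rises to a double bond, and C7 has a double bond to each oxygen. C4 bears the aryl group, and C4-N8 is drawn as a triple bond on the right. In the nitrile sulfide, N8 carries a formal positive charge, and S1, now bonded to one atom, stands at the end of the chain with a formal negative charge. Both reaction energies are taken between the separate, relaxed molecules of the two sides, the reactant side's energy being taken off the product side's; the class is one in which one molecule becomes two; everything here is at B3LYP-D3(BJ)/def2-SVP in the gas phase, the geometries and harmonic frequencies too; free energies are for ideal gases at 298.15 K, each species at 1 atm. For this step the calculation gives a reaction energy of 15.2 kcal/mol in electronic energy and of 1.1 kcal/mol in free energy: its correction is -14.1 kcal/mol. -12.8 kcal/mol is the entropy term by itself: splitting one molecule into two trades vibration for translation and rotation; the remaining -1.3 kcal/mol of the correction comes from zero-point energy and thermal enthalpy. Across all classes, over 8,144 computed steps in which one molecule becomes two (none larger than 24 non-hydrogen atoms), the corrections have their median at -15.1 kcal/mol; -17.1 kcal/mol to -13.3 kcal/mol holds four in five; a step of an unknown class can go by this: take 15.1 kcal/mol off its electronic reaction energy, give or take 2.0 kcal/mol. That margin comes from the steps counted, most of which lose a small molecule, and does not hold for every class: many steps that split a molecule take off about 18 kcal/mol. Counting this class alone, 261 steps give a median correction of -14.0 kcal/mol, four in five between -14.4 kcal/mol and -13.8 kcal/mol; the step told here stands inside that range. For a further step of the class: take 14.0 kcal/mol off its electronic reaction energy to obtain the one in free energy; margin 0.4 kcal/mol (how far that range reaches from its median); both margins are on the correction between the two kinds of energy, neither on the level's own error. On this step, by the count of molecules alone, 15.2 kcal/mol less 15.1 kcal/mol gives 0.1 kcal/mol, 1.0 kcal/mol from the computed 1.1 kcal/mol: inside the count's margin of 2.0 kcal/mol. By the class's rule the estimate is 15.2 kcal/mol less 14.0 kcal/mol, or 1.2 kcal/mol: a gap of 0.1 kcal/mol to the computed 1.1 kcal/mol, inside that rule's margin of 0.4 kcal/mol; of the two the class's rule lands nearer.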